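What has to be made and broken in `O=[C:6]1[CH2:3][C@H:9](C(F)(F)F)[CH2:8]1>>O=[C:6]=[CH2:3].FC(F)(F)[CH:9]=[CH2:8]`?

The bonds that have to break are C3-C9 and C8-C6, which share no atom. What has to be made joins atoms that are already bonded: C3-C6 rises to a double bond, and C9-C8 rises to a double bond. As drawn, from left to right, this step is a [2+2] cycloreversion of a cyclobutanone to a ketene and an alkene.

The reactant `O=[C:6]1[CH2:3][CH:9](C(F)(F)F)[CH2:8]1` is a cyclobutanone, a four-membered carbon ring with a carbonyl group in it. Its carbonyl carbon is C6, which bears the oxygen and no hydrogen. C9 bears the trifluoromethyl group and one hydrogen, and C3 and C8 are both methylene carbons. The product side holds two molecules. One is the ketene `[CH2:3]=[C:6]=O`, with C6 between the oxygen and the methylene carbon C3. The other is the alkene `[CH2:8]=[CH:9]C(F)(F)F`, with C8 as its methylene end and C9 as its substituted end.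

In this class one molecule becomes two; energies, geometries and harmonic frequencies alike come from B3LYP-D3(BJ)/def2-SVP, gas phase; both reaction energies are taken between the separate, relaxed molecules of the two sides, the reactant side's energy being taken off the product side's. For this step the calculation gives a reaction energy of 30.4 kcal/mol in electronic energy and of 25.7 kcal/mol with zero-point energy: its correction is -4.7 kcal/mol. Every vibration keeps some energy even at absolute zero, its zero-point energy; one molecule ends as two, so some vibrations have turned into free motion, and the product side holds less zero-point energy. Over all 8,144 computed steps in which one molecule becomes two, whatever their class, none larger than 24 non-hydrogen atoms, the median of the corrections is -3.8 kcal/mol and four in five fall between -5.0 kcal/mol and -2.4 kcal/mol; for any such step of a class not counted here: take 3.8 kcal/mol off its electronic reaction energy; margin 1.4 kcal/mol. The 53 steps counted for this class have their median correction at -4.6 kcal/mol, and four in five of the corrections lie between -5.0 kcal/mol and -4.4 kcal/mol; the step told here stands inside that range. To estimate the reaction energy with zero-point energy of a further step of this class, take 4.6 kcal/mol off its electronic reaction energy and allow 0.4 kcal/mol, as far as that range reaches from the median; the margins told here describe the correction's spread, not the reaction energy's accuracy. Here the rule by the count of molecules yields 26.6 kcal/mol and the calculation 25.7 kcal/mol: a gap of 0.9 kcal/mol, inside that rule's margin of 1.4 kcal/mol. The class's rule, worked likewise: 30.4 kcal/mol less 4.6 kcal/mol gives 25.8 kcal/mol, 0.1 kcal/mol from the computed 25.7 kcal/mol, inside the class's margin of 0.4 kcal/mol; on this step the class's rule is the closer of the two.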